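I start with what is drawn. The reactant is `[NH2:6]/[CH:4]=[C:3](\N)[N:9]=O`. C3 and C4 share a double bond. C3 carries an amino group and the nitroso nitrogen N9. C4 carries the amino nitrogen N6 and the hydrogen H4. The product is `N[CH:3]([C-:4]=[NH2+:6])[N:9]=O`. There the former H4 sits on C3, and C4 is drawn with a negative charge next to a positively charged N6.

Now the bonds. C3-H4 forms. C4-H4 breaks. C4-C3 drops to a single bond. C4-N6 rises to a double bond. The hydrogen moves from one carbon to its neighbour, so H4, C3 and C4 make a three-membered ring at the transition state. C4-N6 lies outside that ring.

What would one expect from the drawings alone? The forecaster pictured the product as a high-energy species with a carbene-like C4. The forecaster reasoned that the reverse shift should run strongly downhill, so the forward step should be strongly uphill. It reasoned that the transition state would therefore be late. The forecaster thought the amino group on C4 would help the product carbon, while the groups on C3 were expected to help little. The forecaster judged the three-centre bridge unfavourable, so the barrier was expected to be very large. The forecaster argued that a hydrogen bridging both carbons should give up its old bond and make its new one in step. It expected one continuous motion over one saddle.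

Now I walk the path. I fix my conventions: barriers are counted from the minimum at the reactant end of the path; unless something else is named they are given in electronic energy, in the gas phase, at B3LYP-D3(BJ)/def2-SVP. Also, charges are IAO charges and bond orders are Wiberg bond orders in the IAO basis.

I look at H4 between its two carbons on the way up: at 20% of the stretch of the path in which the bonds change the electronic energy at B3LYP-D3(BJ)/def2-SVP in the gas phase is 54.8 kcal/mol above the minimum at the reactant end of the path, with C3-H4 at 1.58 Å (bond order 0.14), C4-H4 at 1.20 Å (0.74).

Next I want H4 close to the top of the path. There, at 49% of that stretch the energy is 69.5 kcal/mol, with C3-H4 at 1.28 Å (bond order 0.50), C4-H4 at 1.43 Å (0.31).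

How high is the top itself? The path passes over a barrier of 69.7 kcal/mol in electronic energy above the minimum at the reactant end of the path at B3LYP-D3(BJ)/def2-SVP in the gas phase. On the same geometries, the second method yields a barrier of 65.6 kcal/mol in electronic energy above the minimum at the reactant end of the path at ωB97M-V/def2-TZVP//B3LYP-D3(BJ)/def2-SVP in the gas phase.

Now the reckoning, one item at a time. On the height, the blind forecast of 62.0 kcal/mol for the barrier in electronic energy above the minimum at the reactant end of the path at B3LYP-D3(BJ)/def2-SVP in the gas phase came out 7.7 kcal/mol too low. As to where the saddle sits: the blind forecast that the transition state would be late does not hold: judged by how far the bond changes have come, the transition state is central. The forecast that the two bonds would change together along the path has the bond orders leaning against it: they put the breaking of C4-H4 ahead of the forming of C3-H4, though not by enough on every measure for a firm call. For the overall course of the path, the forecast that the path would run in one stage holds: along the path the bonds change in one stage.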